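`COC(=O)c1ccc(/[CH:1]=[CH:6]/[CH2:9][B:4](Cl)Cl)cc1>>COC(=O)c1ccc([C@H:1]([CH:6]=[CH2:9])[B:4](Cl)Cl)cc1`

`N#CC/[CH:1]=[CH:6]/[CH2:9][B:4](Cl)Cl>>N#CC[C@H:1]([CH:6]=[CH2:9])[B:4](Cl)Cl`

Taken from left to right as drawn, each of the two reactions is a 1,3-borotropic shift of an allylboron compound.

Both reactions share one three-carbon chain, C1, C6 and C9, and one boron atom, B4, bearing two chlorine atoms. On the left-hand side of each reaction, B4 stands on the methylene carbon C9 at the end of the chain, and C1 and C6 are joined by a double bond drawn trans. On the right-hand side, B4 stands on C1, which also carries one hydrogen atom, C6 and the varied group, and is drawn as a stereocentre of one configuration; C9 is now a terminal methylene carbon doubly bonded to C6. The right-hand side has the bond B4-C1, which is absent on the left, and the bond B4-C9 is gone. C6-C1 drops to a single bond, and C9-C6 rises to a double bond.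

The one group changed from one member to the other is the group on C1. In the 4-(methoxycarbonyl)phenyl member it is a benzene ring joined to C1 through one ring carbon, with the methyl ester group on the para ring carbon. In the cyanomethyl member it is a methylene carbon joined to C1 and bearing the cyano group. On each side of both reactions, the group stands directly on C1, an atom whose bonds change, and next to neither C6 nor C9. The ester group and the cyano group stand further off.

Reactants and products keep the structures optimised at B3LYP-D3(BJ)/def2-SVP, at whichever level their energy is computed; neither the kind of energy nor the medium changes: each number is an electronic reaction energy in the gas phase; lower means more negative or less positive, and a lower member is named only where the two differ by more than 1.0 kcal/mol; both reaction energies are defined alike: the difference between the reactant and the product, each at its lowest located minimum, with the left-hand side subtracted.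

Taken at B3LYP-D3(BJ)/def2-SVP, the reaction energy is 6.2 kcal/mol in the 4-(methoxycarbonyl)phenyl member's case and 1.7 kcal/mol in the cyanomethyl member's; the two differ by 4.5 kcal/mol, with the cyanomethyl member the lower.

At ωB97M-V/def2-TZVP the reaction energy of the 4-(methoxycarbonyl)phenyl member is 4.5 kcal/mol and that of the cyanomethyl member 2.2 kcal/mol, so that the cyanomethyl member lies 2.3 kcal/mol lower.

The difference, the cyanomethyl member's reaction energy less the 4-(methoxycarbonyl)phenyl member's, is itself a reaction energy: that of a formal exchange, the cyanomethyl member's reaction run forwards and the 4-(methoxycarbonyl)phenyl member's run backwards.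

Between B3LYP-D3(BJ)/def2-SVP and ωB97M-V/def2-TZVP the shifts in reaction energy are -1.7 kcal/mol for the 4-(methoxycarbonyl)phenyl member, +0.5 kcal/mol for the cyanomethyl member; the difference reads -4.5 kcal/mol at B3LYP-D3(BJ)/def2-SVP and -2.3 kcal/mol at ωB97M-V/def2-TZVP and so changes by 2.2 kcal/mol.

Within the class (130 counted pairs from 95 reactions), a pair's difference changes by a median of 1.4 kcal/mol, against 0.8 kcal/mol for a reaction energy alone, both as sizes; in eight pairs out of ten the change is 2.2 kcal/mol or less; 105 pairs can be ranked at B3LYP-D3(BJ)/def2-SVP, and at ωB97M-V/def2-TZVP the ranking is unchanged in 97, reversed in none and lost, as too close, in 8; the pairs counted for the class include this pair.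

For one more pair from the class, take the difference at ωB97M-V/def2-TZVP to be its value at B3LYP-D3(BJ)/def2-SVP: within 2.2 kcal/mol of that value eight times out of ten; of the 105 ranked pairs the ranking survives in 97; for a single reaction energy the median shift, 0.8 kcal/mol, is not above the 1.4 kcal/mol by which a difference changes; whether either level is right in itself, these counts do not say.

This pair's own difference changes by 2.2 kcal/mol between the two settings, within the rule's 2.2 kcal/mol; the cyanomethyl member stays the lower member, at B3LYP-D3(BJ)/def2-SVP and at ωB97M-V/def2-TZVP.

How often such an estimate holds was counted on some computed cases of the class; for further cases it may hold less often.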